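The forecaster could see the structures and the bonds that change, along with the level and the medium; it could see no number of the calculation. The reaction as drawn is `[CH:2]([CH2:3][O:7][C:8]1=[CH:1]C(C)(C)c2c(C1(C)C)nc(nn2)-c1cccc(C(F)(F)F)c1)=[CH2:9]>>c1(cc(ccc1)C(F)(F)F)-c1nc2C(C)(C)[C:8](=[O:7])[C@@H:1](C(c2nn1)(C)C)[CH2:9][CH:2]=[CH2:3]`. The reaction is the Claisen rearrangement of an allyl enol ether.

In the reactant, O7 joins C8 to the allyl group through C3, and C2 and C9 carry the terminal double bond. C1 and C8 share the ring double bond. Each of them has a ring neighbour with two methyl groups. In the product, C9-C1 forms and C3-O7 breaks. C8-C1 becomes single and O7-C8 turns into a double bond, which gives the ketone. C2-C3 rises to a double bond and C9-C2 drops to a single bond.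

The forecaster judged the barrier of the parent system to be the right yardstick. It reasoned that donor substitution at C8 should weaken the allyl-oxygen bond and help somewhat. The forecaster expected a cost on the other side from the two quaternary carbons beside C1 and C8. The allyl fragment would meet a methyl group on each side at its approach to one face of the ring. The forecaster judged that this cost should roughly cancel the help or slightly exceed it. It therefore expected a barrier close to the parent value. The forecaster reasoned that the methyl groups near C1 should hold C9-C1 long. It also expected a transition state of more dissociative character, with C3-O7 stretched somewhat beyond the parent's value.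

Values are gas-phase electronic energy, measured from the starting minimum. OrbMol v2 (a neural network potential) supplied the energies and coordinates. For the step as drawn, the calculation yields a barrier that comes to 32.4 kcal/mol. The blind guess of 30.0 kcal/mol for the barrier lies 2.4 kcal/mol under the calculated value. The two sides of the step differ by a reaction energy that comes to -17.4 kcal/mol between the path's two minima. One initial conformer stands behind the barrier.

Next comes the saddle point itself. The bond orders are of Wiberg's kind, taken from GFN2-xTB. The bond that forms and the bond that breaks show a bond order of 0.32 for C9-C1 at the saddle point and a bond order of 0.45 for C3-O7. The enol ether part has a bond order of 1.45 for C8-C1 and a bond order of 1.37 for O7-C8. The allyl part has a bond order of 1.37 for C2-C3 and a bond order of 1.55 for C9-C2.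

Now the distances. The reactant has C3-O7 at 1.42 Å at the reactant end, and the saddle point has a C3-O7 length of 1.90 Å in the transition state. The guess of 2.00 Å for C3-O7 is 0.10 Å longer than the calculated value. The product has a C9-C1 distance of 1.54 Å at the path's end, and the saddle point has C9-C1 at 2.24 Å in the transition state. The guess of 2.35 Å for C9-C1 is 0.11 Å longer than the calculated value. The potential imitates ωB97M-V/def2-TZVPD. A shift fitted to DFT on related steps lowered the energy of the saddle point by three tenths of a kcal/mol.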